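What sits on the reacting atoms? The step as drawn is `C[C@@H:5]1[O:6][C:1](=O)[CH2:7][CH:8]=[C:2]1c1ccc(Br)cc1>>C/[CH:5]=[C:2](/c1ccc(Br)cc1)[CH:8]=[CH2:7].O=[C:1]=[O:6]`. C5 carries a methyl group and is bonded to the ring oxygen O6. C2 carries a bromophenyl ring and is doubly bonded to C8. C1 is the lactone carbonyl carbon, bonded to O6 and to the methylene carbon C7. The lactone ring as drawn has six atoms.

Which bonds have to change? C7-C1 breaks and C5-O6 breaks. C8-C2 drops to a single bond. C7-C8 rises to a double bond, and so does C2-C5. O6-C1 rises to a double bond, so C1 leaves as carbon dioxide. What remains is a diene with the methyl group on C5 and the bromophenyl ring on C2. As drawn, from left to right, this step is a retro-hetero-Diels-Alder loss of carbon dioxide from a 3,6-dihydro-2-pyranone to a diene.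

The forecaster reasoned that the aryl ring on C2 should bring the barrier down somewhat. The forecaster argued that two bonds must break before carbon dioxide and the diene are formed, so the barrier should stay high all the same. For the energy balance, the forecaster weighed the new carbon-oxygen double bond and the conjugated diene against the two lost bonds and the ring. It concluded that the electronic balance should be uphill.

What has to be known next is the height of the saddle point, and the zero it is counted from. Barriers are counted from the reactant at its lowest located minimum; unless something else is named they are given in electronic energy, in the gas phase, at ωB97M-V/def2-TZVP//B3LYP-D3(BJ)/def2-SVP. The calculation places this step at a barrier of 50.6 kcal/mol in electronic energy above the reactant at its lowest located minimum at ωB97M-V/def2-TZVP//B3LYP-D3(BJ)/def2-SVP in the gas phase. The blind forecast of 38.0 kcal/mol for the barrier in electronic energy above the reactant at its lowest located minimum at ωB97M-V/def2-TZVP//B3LYP-D3(BJ)/def2-SVP in the gas phase was 12.6 kcal/mol too low.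

What happens to that figure once nuclear motion is counted? Counting zero-point energy leaves a barrier of 47.9 kcal/mol in electronic energy with zero-point energy above the reactant at its lowest located minimum at ωB97M-V/def2-TZVP//B3LYP-D3(BJ)/def2-SVP in the gas phase. The enthalpy of activation is the enthalpy difference between saddle point and reactant: electronic energy, zero-point energy, thermal energy and the pressure-volume term, all taken together. For that quantity the computed value is a barrier of 48.1 kcal/mol in enthalpy above the reactant at its lowest located minimum at ωB97M-V/def2-TZVP//B3LYP-D3(BJ)/def2-SVP in the gas phase.

And free energy, which asks for a choice of treatment? The harmonic treatment brings a barrier of 47.8 kcal/mol in free energy (harmonic, 1 atm) above the reactant at its lowest located minimum at ωB97M-V/def2-TZVP//B3LYP-D3(BJ)/def2-SVP in the gas phase. Treating the low modes after Grimme brings a barrier of 47.7 kcal/mol in free energy (low modes after Grimme, 1 atm) above the reactant at its lowest located minimum at ωB97M-V/def2-TZVP//B3LYP-D3(BJ)/def2-SVP in the gas phase. Does the standard state matter? In the harmonic treatment, the alternative state offers a barrier of 47.8 kcal/mol in free energy (harmonic, 1 M) above the reactant at its lowest located minimum at ωB97M-V/def2-TZVP//B3LYP-D3(BJ)/def2-SVP in the gas phase. The treatment after Grimme offers a barrier of 47.7 kcal/mol in free energy (low modes after Grimme, 1 M) above the reactant at its lowest located minimum at ωB97M-V/def2-TZVP//B3LYP-D3(BJ)/def2-SVP in the gas phase.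

Where does the step lead? The path closes with a 3.2 kcal/mol reaction energy in electronic energy between the minima at the two ends of the path at ωB97M-V/def2-TZVP//B3LYP-D3(BJ)/def2-SVP in the gas phase. A check gives a 2.6 kcal/mol reaction energy in electronic energy between the minima at the two ends of the path at B3LYP-D3(BJ)/def2-SVP in the gas phase. Separation brings a 5.0 kcal/mol reaction energy in electronic energy between the separate, relaxed molecules of the two sides at ωB97M-V/def2-TZVP//B3LYP-D3(BJ)/def2-SVP in the gas phase. The blind forecast of 6.0 kcal/mol for the reaction energy in electronic energy between the separate, relaxed molecules of the two sides at ωB97M-V/def2-TZVP//B3LYP-D3(BJ)/def2-SVP in the gas phase was 1.0 kcal/mol too high, which counts as a hit.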